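Which bonds have to be made and broken in `c1coc([C@@H:7]([CH:4]=[CH2:3])[O:5][C:1]#[N:6])n1>>c1coc(/[CH:7]=[CH:4]/[CH2:3][N:6]=[C:1]=[O:5])n1`, and what does each side of this step look like?

N6-C3 has to be made and O5-C7 has to be broken. As drawn, from left to right, this step is a [3,3]-sigmatropic rearrangement of an allylic cyanate or thiocyanate to an isocyanate or isothiocyanate.

Take the left side slowly. C7 is a stereocentre and carries one hydrogen, the vinyl group made of C4 and C3, the oxygen O5, and an oxazole ring, joined through the ring carbon that lies between the ring oxygen and the ring nitrogen. O5 links C7 to C1, and C1 carries N6 through a triple bond: this is the cyanate group. Read along the chain, the six reacting atoms run N6, C1, O5, C7, C4, C3, with N6 and C3 at its two ends.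

The right side is the isocyanate, with C3, a methylene carbon, bearing N6. C1-O5 rises to a double bond, and the triple bond N6-C1 becomes a double bond. C7-C4 rises to a double bond, drawn trans, with the oxazole ring on C7 and C3 on C4, and C4-C3 drops to a single bond. The stereocentre at C7 is gone.

By reaction energy is meant the difference between the reactant and the product, each at its lowest located minimum; the geometries come from B3LYP-D3(BJ)/def2-SVP and stay the same at both levels; electronic energies in the gas phase are used throughout. For this step the calculation gives a reaction energy of -38.6 kcal/mol at B3LYP-D3(BJ)/def2-SVP and of -32.4 kcal/mol at ωB97M-V/def2-TZVP: a shift of +6.2 kcal/mol. Within the class, over 378 counted steps, shifts run from +2.3 kcal/mol to +8.8 kcal/mol in eight cases of ten, with a median of +5.6 kcal/mol; among those counted, this step lies inside that span. As to a further step of the class, its reaction energy at B3LYP-D3(BJ)/def2-SVP plus 5.6 kcal/mol stands for the one at ωB97M-V/def2-TZVP, with a margin of 3.3 kcal/mol, that span's farthest reach from its median; that margin is on the change of level alone. This step by the rule: -38.6 kcal/mol plus 5.6 kcal/mol comes to -33.0 kcal/mol; at ωB97M-V/def2-TZVP the calculation gives -32.4 kcal/mol, 0.6 kcal/mol away, inside the margin.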